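The bonds that have to be broken stand in `N#Cc1cccc([C@H:6]2[CH:9]=[CH:2][CH2:1][S@@:7](=O)[O:8]2)c1>>N#Cc1cccc(/[CH:6]=[CH:9]\[CH:2]=[CH2:1])c1.O=[S:7]=[O:8]`: they are C1-S7 and C6-O8, the two ring bonds that join the sulfur unit to the carbon chain. The step drawn here, read from left to right, is a retro-hetero-Diels-Alder loss of sulfur dioxide from a sultine to a diene. The reactant is a six-membered ring, and its atoms read C6, C9, C2, C1, S7 and O8 in that order round the ring. C6 is a stereocentre bearing one hydrogen, O8 and a phenyl ring, and that phenyl ring carries a cyano group meta to C6. C9 and C2 each bear one hydrogen and share the carbon-carbon double bond of the ring. C1 is a methylene group between C2 and S7. S7 is also a stereocentre, bonded to C1 and O8 and carrying one further oxygen outside the ring. In the diene, C2-C9 drops to a single bond, and C1-C2 and C9-C6 each rise to a double bond. C1 is now a terminal methylene group, and C6 bears one hydrogen and the cyanophenyl ring. The new C9-C6 double bond is drawn cis, with the phenyl ring and C2 on the same side. O8-S7 rises to a double bond in sulfur dioxide, where S7 bears two oxygens and no carbon. The two barriers told here count from the reactant at its lowest located minimum; in this class one molecule passes through the saddle point; all at B3LYP-D3(BJ)/def2-SVP in the gas phase, the geometries and harmonic frequencies too. The path computed for this step runs through the exo saddle point. At absolute zero the vibrations still hold energy, the zero-point energy; its change up to the saddle point corrects the electronic barrier. A correction of -1.6 kcal/mol leads from this step's barrier of 18.4 kcal/mol in electronic energy to 16.8 kcal/mol with zero-point energy. The class is counted over 324 steps: their median correction is -1.7 kcal/mol, and four in five of them fall between -1.9 kcal/mol and -1.5 kcal/mol; the step told here lies inside that range. Taking 1.7 kcal/mol off the electronic barrier of each of these steps gave the one with zero-point energy to within 0.2 kcal/mol in at least four cases in five: the margin to keep. What the median correction gives here, 16.7 kcal/mol, misses the computed 16.8 kcal/mol by 0.1 kcal/mol: inside the margin.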